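Question: for the break-up of `C[N:6]1[CH2:8][C:2](=[O:3])[O:5][C:4]1=O` into `[C-]#[O+]`, `C=NC` and `O=C=O`, how high is the barrier, and how does the number move when the level of theory is changed?

Answer. At the saddle point the reacting atoms form a ring of five atoms: C2, O5, C4, N6 and C8. The labelled reaction is `C[N:6]1[C:4](=O)[O:5][C:2](=[O:3])[CH2:8]1>>[O+:3]#[C-:2].C[N:6]=[CH2:8].O=[C:4]=[O:5]`. Reading the drawn structures, three bonds of the reactant break: C8-C2 breaks, N6-C4 breaks and C2-O5 breaks. The pieces that leave keep what is left between their atoms. C8-N6 rises to a double bond, giving the imine that still carries the methyl group on N6. C4-O5 rises to a double bond, so C4 ends with two doubly bonded oxygen atoms. C2 keeps only O3 and departs with it as a two-atom molecule, in which C2-O3 rises to a triple bond. One molecule thus becomes three in the same step.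

The saddle point and the minima on both sides of it were optimised at B3LYP-D3(BJ)/def2-SVP in the gas phase; each further level is a single point on those structures. Two things are open. What height does each level assign to this barrier? What energy separates the two ends of the path at each level?

A convention comes before the energies: unless something else is named, an energy here is an electronic energy at B3LYP-D3(BJ)/def2-SVP in the gas phase, and a barrier is counted from the minimum at the reactant end of the path.

Now the barriers, taken level by level: keeping the structures of the saddle point and of the minima on both sides as B3LYP-D3(BJ)/def2-SVP gave them, the barrier in electronic energy above the minimum at the reactant end of the path in the gas phase is 62.5 kcal/mol at B3LYP-D3(BJ)/def2-SVP, 62.8 kcal/mol at M06-2X/def2-TZVP and 62.0 kcal/mol at ωB97M-V/def2-TZVP.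

The reaction energies come next, in the same sequence of levels. At the level of the geometries the calculation finds a reaction energy in electronic energy between the minima at the two ends of the path at B3LYP-D3(BJ)/def2-SVP in the gas phase that comes to 30.5 kcal/mol. The second level yields a reaction energy in electronic energy between the minima at the two ends of the path at M06-2X/def2-TZVP//B3LYP-D3(BJ)/def2-SVP in the gas phase that comes to 25.4 kcal/mol. The third level has a reaction energy in electronic energy between the minima at the two ends of the path at ωB97M-V/def2-TZVP//B3LYP-D3(BJ)/def2-SVP in the gas phase that comes to 24.1 kcal/mol.

There remain the shifts of the barrier against the level of the geometries. For the second level, going from B3LYP-D3(BJ)/def2-SVP to M06-2X/def2-TZVP//B3LYP-D3(BJ)/def2-SVP, in electronic energy in the gas phase, moves the barrier, counted from the minimum at the reactant end of the path, by 0.2 kcal/mol, which counts as about the same. For the third level, going from B3LYP-D3(BJ)/def2-SVP to ωB97M-V/def2-TZVP//B3LYP-D3(BJ)/def2-SVP, in electronic energy in the gas phase, moves the barrier, counted from the minimum at the reactant end of the path, by 0.6 kcal/mol, which counts as about the same.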